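`C[C:2](=[CH2:5])[O:9][CH2:1]/[CH:3]=[CH:8]/c1ccccn1`

Take the bonds that have to be made and broken, C5-C8 to be made and O9-C1 to be broken, and find them in the reaction as you see it drawn: `C[C:2](=[CH2:5])[O:9][CH2:1]/[CH:3]=[CH:8]/c1ccccn1>>C[C:2]([CH2:5][C@H:8](c1ccccn1)[CH:3]=[CH2:1])=[O:9]`.

The step drawn here, read from left to right, is a Claisen-type [3,3]-sigmatropic rearrangement of an allyl vinyl or allyl aryl ether, sulfide or amine.

What is the reactant, then? You have an ether whose oxygen, O9, joins two carbon chains. On one side of O9 stands C2, which carries a methyl group and is double-bonded to the methylene end C5. On the other side stands the methylene carbon C1, joined to C3, and C3 is double-bonded to C8. What sits at C8? One hydrogen and a pyridine ring, attached through the ring carbon next to its nitrogen.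

Now walk the chain from end to end: C5, C2, O9, C1, C3, C8. Its two ends are C5 and C8, the atoms that have to join. Which other bonds change? Four of them: C2-O9 rises to a double bond, C1-C3 rises to a double bond, C5-C2 drops to a single bond, and C3-C8 drops to a single bond. No bond of the pyridine ring stands among them, and none of the methyl group. At the saddle point the reacting atoms form a ring of six atoms, in a boat shape.

What is new in the product, `[CH2:1]=[CH:3][C@H:8]([CH2:5][C:2](C)=[O:9])c1ccccn1`? C2 and O9 now make up a ketone carbonyl, with the methyl group on C2, and C5 is a methylene linking that carbonyl to C8. C8 bears the pyridine ring, one hydrogen and C3, and it is a stereocentre as drawn. C3 and C1 make up a vinyl group with C1 as its methylene end.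

Counted from the reactant at its lowest located minimum: electronic energies, gas phase, geometries from B3LYP-D3(BJ)/def2-SVP throughout.

This step's barrier is 35.0 kcal/mol at B3LYP/def2-SVP and 29.7 kcal/mol at B3LYP-D3(BJ)/def2-SVP: it moves by -5.3 kcal/mol.

Among the 2,091 steps of its class computed alike the median move is -3.3 kcal/mol; between -5.2 kcal/mol and -1.6 kcal/mol lie eight of ten: this step lies under the lower end of that span.

In eight of ten or more of these steps the class's median, added to the barrier at B3LYP/def2-SVP, gave the barrier at B3LYP-D3(BJ)/def2-SVP to within 1.9 kcal/mol: on a next step of the class computed alike allow for that much.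

This step's own sum, 31.7 kcal/mol, misses its barrier at B3LYP-D3(BJ)/def2-SVP by 2.0 kcal/mol: more than the allowance.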